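`O=[C:7]1[CH2:6][C:1](C(F)(F)F)=[CH:9][C@@H:2](c2ccccc2)[O:4]1`

What happens to the atoms of this ring when carbon dioxide leaves, and how far does the barrier depend on the kind of calculation?

Start with the groups as drawn: a trifluoromethyl group sits on C1, a phenyl group and one hydrogen on C2, and a carbonyl oxygen on C7, in this reaction: `O=[C:7]1[CH2:6][C:1](C(F)(F)F)=[CH:9][C@@H:2](c2ccccc2)[O:4]1>>O=[C:7]=[O:4].FC(F)(F)[C:1](=[CH2:6])/[CH:9]=[CH:2]\c1ccccc1`. The step drawn here, read from left to right, is a retro-hetero-Diels-Alder loss of carbon dioxide from a 3,6-dihydro-2-pyranone to a diene.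

Let us go round the reactant patiently. Its ring holds six atoms: C7, C6, C1, C9, C2 and O4. C7 is the carbonyl carbon, bonded to the ring oxygen O4 and to C6. C6 is a methylene carbon that joins C7 to C1. C1 and C9 share the one carbon-carbon double bond of the ring, and C9 bears a single hydrogen. C2 is a stereocentre, bonded to C9 and O4.

Six bonds change. Two of them break: C6-C7 and C2-O4. Cutting these two leaves two fragments: the four carbons C6, C1, C9 and C2 in one, and C7 with its two oxygens in the other. In the four-carbon fragment, C6-C1 rises to a double bond, C9-C2 rises to a double bond, and C1-C9 drops to a single bond. In the other, O4-C7 rises to a double bond.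

The products are carbon dioxide, `O=[C:7]=[O:4]`, with C7 now double-bonded to both oxygens, and the diene `[CH2:6]=[C:1](/[CH:9]=[CH:2]\c1ccccc1)C(F)(F)F`. In the diene, C6 is a terminal methylene on C1, which keeps its trifluoromethyl group, and the new C9-C2 double bond is drawn Z, with the phenyl group on C2.

Barriers from the reactant at its lowest located minimum, in electronic energy, in the gas phase, on geometries optimised at B3LYP-D3(BJ)/def2-SVP. 41.2 kcal/mol at B3LYP/def2-SVP, 39.9 kcal/mol at B3LYP-D3(BJ)/def2-SVP: this step's barrier moves by -1.3 kcal/mol between the two. Its class, 476 steps computed alike, has a median of -1.0 kcal/mol for that change, with eight of ten from -1.7 kcal/mol to -0.1 kcal/mol: this step lies inside that span. The barrier at B3LYP/def2-SVP with the class's median added came within 0.9 kcal/mol of the barrier at B3LYP-D3(BJ)/def2-SVP in eight of ten or more of these steps: allow for as much on a next step of the class. Tried on this step: 40.2 kcal/mol expected, 39.9 kcal/mol found at B3LYP-D3(BJ)/def2-SVP: off by 0.3 kcal/mol, inside the allowance.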